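On seeing the structures, the forecaster thought of a dipole adding across a plain alkene. The drawn structures say this much: `N#CC[N:6]=[N+:2]=[N-:3]` carries a chain of three nitrogen atoms, N6, N2 and N3, with a cyanomethyl group on N6, and `[CH2:5]=[CH2:9]` offers two methylene ends, C5 and C9. In the product `N#CC[N:6]1[CH2:5][CH2:9][N:3]=[N:2]1` the new bonds N6-C5 and N3-C9 close a ring of five atoms. For what comes below, partner A is `N#CC[N:6]=[N+:2]=[N-:3]`, which bears N2, N3 and N6, and partner B is `[CH2:5]=[CH2:9]`, which bears C5 and C9.

The forecaster reasoned that the cyanomethyl group would pull electrons away from N6 through its methylene link, and that this should leave N6 a poorer nucleophile. It reasoned that the alkene would give neither push nor pull to help the addition. The barrier was expected to be governed mainly by the cost of bending the linear chain of nitrogen atoms and of pyramidalising the alkene carbons. The forecaster argued that bringing two separate molecules into one would add a further penalty in free energy. On the two new bonds, the forecaster mistook the terminal N3 for the more nucleophilic end of the chain, which in an azide is the substituted nitrogen, and it thought N6 to be deactivated by its substituent. It expected N3-C9 to be the more developed contact at the saddle point, and it expected N6-C5 to be the longer one. With both contacts expected to be long still, and with the nitrogen chain expected to be only partly bent, the forecaster concluded that the transition state would be early.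

Geometry comes before energy. The reacting atoms form a ring of five atoms at the saddle point, and the optimised structure has N6-C5 at 2.17 Å at the transition state. For this contact, the forecast of 2.35 Å for N6-C5 was 0.18 Å too long. The other contact stands in the same structure with N3-C9 at 2.16 Å. The forecast of 2.15 Å for N3-C9 was 0.01 Å too short, which counts as a hit. Set side by side, N6-C5 at the transition state, 2.17 Å, and N3-C9, 2.16 Å, are about the same.

How far have the bonds come at these distances? A convention is needed here: by bond order is meant the Wiberg bond order in the IAO basis, by charge the IAO charge, at B3LYP-D3(BJ)/def2-SVP. By that count, N6-C5 stands at 32% of its change in bond order at the transition state, and N3-C9 stands at 35% of its change in bond order. The bonds inside the two partners are described by an N6-N2 bond order of 1.39, an N2-N3 bond order of 2.13 and a C5-C9 bond order of 1.60. The calculation also gives a synchronicity of 0.95 at the transition state, and along the path the bonds change in one stage. On the place of the saddle point along the reaction, the blind forecast that the transition state would be early holds: this is an early transition state.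

The energies need their own convention: energies are given in free energy (low modes after Grimme, 1 atm) at ωB97M-V/def2-TZVP//B3LYP-D3(BJ)/def2-SVP in the gas phase, unless something else is named, and a barrier is counted from the separated molecules. The cost of deforming each partner can be read apart from what the two give back to each other. In this partition, the 20.5 kcal/mol of electronic energy to distort partner A, the 4.9 kcal/mol of electronic energy to distort partner B and the electronic interaction energy of -13.8 kcal/mol between them add up to the barrier of 11.6 kcal/mol in electronic energy above the separated molecules at B3LYP-D3(BJ)/def2-SVP in the gas phase. Between the two costs, the electronic distortion energy of partner B at B3LYP-D3(BJ)/def2-SVP in the gas phase, 4.9 kcal/mol, is smaller than that of partner A, 20.5 kcal/mol. The cycloaddition as a whole comes with a -17.8 kcal/mol reaction energy in free energy (low modes after Grimme, 1 atm) between the separate, relaxed molecules of the two sides at ωB97M-V/def2-TZVP//B3LYP-D3(BJ)/def2-SVP in the gas phase. The climb to the saddle point comes out as a 30.4 kcal/mol barrier in free energy (low modes after Grimme, 1 atm) above the separated molecules at ωB97M-V/def2-TZVP//B3LYP-D3(BJ)/def2-SVP in the gas phase. Against this number, the blind forecast of 28.0 kcal/mol for the barrier in free energy (low modes after Grimme, 1 atm) above the separated molecules at ωB97M-V/def2-TZVP//B3LYP-D3(BJ)/def2-SVP in the gas phase was 2.4 kcal/mol too low.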